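The forecaster thought of a formal two-plus-two cycloaddition on seeing the two structures: a ketene and an aldehyde carbonyl would close a four-membered lactone ring in one motion. Partner A is `O=[C:7]=[CH:5]Br`, which bears C5 and C7, and partner B is `[O:4]=[CH:6]c1cccs1`, which bears O4 and C6. Read off the drawing, C5-C6 and C7-O4 are the new bonds, while C5-C7 drops to a single bond and C6-O4 drops to a single bond. Bromine stands on C5 and the thienyl ring on C6.

The forecaster reasoned that the cumulated oxygen would drain C7 and make it the electrophilic centre of partner A, while C5 would be the nucleophilic end. It reasoned that O4 should lead the attack on C7 as the best donor present. The thienyl ring on C6 was thought to donate into the aldehyde carbonyl and raise the nucleophilicity of O4. Positive charge building on C6 would then invite C5 to close the second bond. One would expect C7-O4 to be a stretched single bond at the transition state, with C5-C6 still long and only partly formed. The forecaster argued that bromine would make partner A more electrophilic, and that meeting a conjugated aldehyde should moderate the barrier. The forecaster concluded that a transition state with one bond formed and the other still long would be central overall.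

What does the saddle point look like? The optimised structure carries a single imaginary frequency of 135i cm-1, and it has C5-C6 at 2.57 Å at the transition state. The forecast of 2.30 Å for C5-C6 came out 0.27 Å too short. For the other forming bond the same structure shows C7-O4 at 1.59 Å. The forecast of 1.85 Å for C7-O4 came out 0.26 Å too long. The finished ring has C5-C6 at 1.55 Å at the product end of the path and C7-O4 at 1.37 Å.

How much energy does it take to reach this geometry? Barriers are counted from the complex of the two partners; unless something else is named they are given in electronic energy, in the gas phase, at ωB97X-D/def2-SVP//B3LYP-D3(BJ)/def2-SVP. On the geometries optimised at B3LYP-D3(BJ)/def2-SVP, the saddle point's and those of the minima on both sides, the barrier in electronic energy above the complex of the two partners in the gas phase comes to 16.8 kcal/mol at B3LYP-D3(BJ)/def2-SVP, 14.4 kcal/mol at PBE0-D3(BJ)/def2-SVP, 21.7 kcal/mol at ωB97M-V/def2-TZVP, 21.2 kcal/mol at ωB97X-D/def2-TZVP and 20.8 kcal/mol at ωB97X-D/def2-SVP. The blind forecast of 26.0 kcal/mol for the barrier in electronic energy above the complex of the two partners at ωB97X-D/def2-SVP//B3LYP-D3(BJ)/def2-SVP in the gas phase came out 5.2 kcal/mol too high. The path as a whole comes with a reaction energy of -29.5 kcal/mol in electronic energy between the minima at the two ends of the path at ωB97X-D/def2-SVP//B3LYP-D3(BJ)/def2-SVP in the gas phase.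

What does each partner pay on the way to the saddle point? The electronic distortion energy of partner A at B3LYP-D3(BJ)/def2-SVP in the gas phase, 24.3 kcal/mol, is larger than that of partner B, 6.5 kcal/mol. The contact itself comes with an electronic interaction energy of -20.7 kcal/mol between the two distorted partners at the transition state at B3LYP-D3(BJ)/def2-SVP in the gas phase. The frontier orbitals offer two pairings, with a gap of 4.5 eV from the HOMO of partner A to the LUMO of partner B at B3LYP-D3(BJ)/def2-SVP and a gap of 4.7 eV from the HOMO of partner B to the LUMO of partner A at B3LYP-D3(BJ)/def2-SVP.

How far have the four changing bonds come at the saddle point? By bond order is meant the Wiberg bond order in the IAO basis, by charge the IAO charge, at B3LYP-D3(BJ)/def2-SVP. The forming bonds appear as C5-C6 with a bond order of 0.20 at the transition state and C7-O4 with a bond order of 0.62, and the two drawn double bonds appear as C5-C7 with a bond order of 1.36 and C6-O4 with a bond order of 1.33. The carbonyl oxygen starts with a charge of -0.40 e on O4 at the reactant end of the path and arrives with a charge of -0.31 e on O4 at the transition state. Its carbon starts with a charge of 0.24 e on C6 at the reactant end of the path and arrives with a charge of 0.17 e on C6 at the transition state. The forecast that positive charge would build on C6 does not hold at the transition state. Of the stretching of the two forming bonds in the imaginary mode, C5-C6 makes up 26%, and of the stretching of the two forming bonds in the imaginary mode, C7-O4 makes up 74%. C5-C6 has made 20% of its change in bond order at the transition state, and C7-O4 has made 58% of its change in bond order. The two forming bonds have made 39% of their change in bond order on average, with a synchronicity of 0.52 at the transition state. The blind forecast that the transition state would be central does not hold: the transition state is early.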